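`[CH:2]#[N+:1][NH-:9].CC[C:6](C(=O)OC)=[CH2:4]`

Which bonds have to be made and which broken between C2, C6, N9 and C4 in this step: `[CH:2]#[N+:1][NH-:9].CC[C:6](C(=O)OC)=[CH2:4]>>CC[C@@:6]1(C(=O)OC)[CH:2]=[N:1][NH:9][CH2:4]1`?

The step drawn here, read from left to right, is a 1,3-dipolar cycloaddition of a nitrile imine to an alkene.

What stands on the left? The nitrile imine, `[CH:2]#[N+:1][NH-:9]`, is a chain of three heavy atoms: C2 carries one hydrogen and a triple bond to N1, N1 bears a positive formal charge, and N9 carries one hydrogen and a negative formal charge. The alkene, `[CH2:4]=[C:6](CC)C(=O)OC`, has a methylene end, C4, double-bonded to C6, and C6 bears an ethyl group and a methyl ester group.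

What stands on the right? There is one neutral molecule, `CC[C@@:6]1(C(=O)OC)[CH:2]=[N:1][NH:9][CH2:4]1`, with a ring of five atoms: C6, C2, N1, N9 and C4.

Which bonds are new? Two bonds form. C2-C6 joins the carbon of the nitrile imine to the alkene carbon with the two substituents, and N9-C4 joins the terminal nitrogen to the methylene end.

Which bonds are gone? No bond breaks outright. C6-C4 drops to a single bond, and C2-N1, triple on the left, is double on the right. The formal charges on N1 and N9 are gone as well.

What does the drawing show at the reacting atoms? C6 is a stereocentre in the product, drawn as one configuration, with the ethyl group, the ester group, C2 and C4 as its four different substituents.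

Throughout this class two molecules become one; a reaction energy here is the product side's energy less the reactant side's, taken between the separate, relaxed molecules of the two sides; the geometries, the harmonic frequencies and the energies all come from one level, B3LYP-D3(BJ)/def2-SVP in the gas phase.

The correction of this step is +5.8 kcal/mol: its reaction energy is -60.2 kcal/mol in electronic energy and -54.4 kcal/mol with zero-point energy.

Zero-point energy is what vibrations hold even at absolute zero; one molecule made from two has more vibrations than the two had together.

Over 22,029 computed steps of every class in which two molecules become one (up to 28 non-hydrogen atoms), the correction has a median of +4.5 kcal/mol, and four in five lie between +3.4 kcal/mol and +5.6 kcal/mol; so a step of no known class is estimated by its electronic reaction energy plus 4.5 kcal/mol, with 1.1 kcal/mol as the margin. That count is mostly of cycloadditions, though, and a whole class of any kind can lie outside its margin.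

The 324 steps counted for this class have their median correction at +5.7 kcal/mol, and four in five of the corrections lie between +4.5 kcal/mol and +6.3 kcal/mol; this step lies inside that range.

To estimate the reaction energy with zero-point energy of a further step of this class, add 5.7 kcal/mol to its electronic reaction energy and allow 1.2 kcal/mol, that range's farthest reach from its median; what the margin covers is the correction's spread, not the error of a reaction energy.

On this step, by the count of molecules alone, -60.2 kcal/mol plus 4.5 kcal/mol gives -55.7 kcal/mol, 1.3 kcal/mol from the computed -54.4 kcal/mol: outside the count's margin of 1.1 kcal/mol.

By the class's median, -60.2 kcal/mol plus 5.7 kcal/mol, the estimate for this step is -54.5 kcal/mol: a gap of 0.1 kcal/mol to the computed -54.4 kcal/mol, inside the class's margin of 1.2 kcal/mol; on this step the class's rule is the closer of the two.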